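How high is the barrier to turning one ring past the other in each of these molecules? The answer starts at the drawings.

The first drawing, case A, is `N(c1c[c:7](-[c:9]2[c:3]([cH:8]on2)-[c:4]2[c:2](n[nH][c:1]2[CH3:6])C)[cH:5]cn1)c1ccc(cc1)-n1nc(C)nc1`. Its moving bond C3-C4 joins an isoxazole ring to a pyrazole ring. The second drawing, case B, is `C1CC(NCc2[c:10](C)[n:14]([c:16](-[c:13]3ccc(cc3)Cl)c2)-[c:11]2[c:12](C)ccc(C)[cH:15]2)CCC1`. Its moving bond N14-C11 joins the nitrogen of a pyrrole ring to a benzene ring. In each the step is the passage of two linked aromatic rings through one plane. Both axes have a five-membered ring at one end, yet the other end differs: case A links carbon to carbon between five-membered rings, and case B links nitrogen to a carbon of a six-membered ring. Behind the structures and energies stands OrbMol v2, a neural network potential.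

Case A comes first. Of the four atoms beside the axis of case A, C2 bears a methyl group, C1 bears a methyl group, C9 bears an aryl ring and C8 bears a hydrogen. At the top of the barrier C9 of case A faces C1 and C8 faces C2. Read together, that pairing sets the aryl-bearing atom against a methyl-bearing atom, and the hydrogen-bearing atom against the other methyl-bearing atom. The twist of one ring against the other of case A moves from about 60° through 2° at the top of the barrier to about 55°. The group joined through C7-C9 of case A turns as well. On the drawing that group is a pyridine ring, and C5 is one of its ring carbons, while H6 belongs to the methyl group on C1. Where C9 of case A passes C1, the nearest approach is C5···H6 at 2.60 Å. Numbers mean gas-phase electronic energy, counted from the starting minimum. The computation finds a climb of 9.7 kcal/mol to the saddle point for case A. Each barrier comes from one starting conformer only. The second minimum of case A sits 3.2 kcal/mol above the first.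

Case B follows in the same order. Of the four atoms beside the axis of case B, C16 bears an aryl ring, C10 bears a methyl group, C12 bears a methyl group and C15 bears a hydrogen. At the top of the barrier C16 of case B faces C15 and C10 faces C12. Here the aryl-bearing atom meets the hydrogen-bearing atom, and the methyl-bearing atoms meet each other. The angle between the two ring planes of case B reads 10° at the top of the barrier, against about 70° in the starting form and about 75° in the final form. C13 is the chlorophenyl carbon bonded to C16, and H15 sits on C15. Where C16 of case B passes C15, the nearest approach is C13···H15 at 2.12 Å. The energy profile gives a climb of 32.8 kcal/mol to the saddle point for case B. The end minus the start of case B is 0.5 kcal/mol, too little to call one the lower. One way over the top was computed in each molecule, and others may exist.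

Both numbers come from one calculation scheme. The potential approximates ωB97M-V with def2-TZVPD. Set side by side, the climbs give the comparison. From case A to case B the barrier goes up by 23.1 kcal/mol. Away from the axis, case A carries an amino link to a phenyl ring with a methyl triazole, and case B carries a cyclohexylamino group on a methylene link. These molecules differ in more than the groups next to the axis.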